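`C1CC1[C:7]([CH:8]=[CH2:6])=[CH2:1].O=C[C:4](Cl)=[CH2:5]`

Six atoms make up the ring at the saddle point in which every bond of this step changes: C1, C7, C8 and C6 of the diene `C=CC(=C)C1CC1`, and C4 and C5 of its partner `C=C(Cl)C=O`. With labels the reaction reads `C1CC1[C:7]([CH:8]=[CH2:6])=[CH2:1].O=C[C:4](Cl)=[CH2:5]>>O=C[C@:4]1(Cl)[CH2:6][CH:8]=[C:7](C2CC2)[CH2:1][CH2:5]1`.

What do the drawn structures require? C7 carries the cyclopropyl group and is joined to both C1 and C8. C4 carries the chlorine atom and the aldehyde group. C6-C4 forms, and C1-C5 forms. C6-C8 drops to a single bond, C7-C1 drops to a single bond, and C4-C5 drops to a single bond. C8-C7 rises to a double bond. The product `O=C[C@:4]1(Cl)[CH2:6][CH:8]=[C:7](C2CC2)[CH2:1][CH2:5]1` is a cyclohexene in which C4 has become a stereocentre. The diene reacts s-cis, and the approach located is the exo one.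

How high does this saddle point stand above the two molecules, and what does the step release? A convention comes before any energy: what follows is electronic energy at B3LYP-D3(BJ)/def2-SVP in the gas phase wherever nothing else is named, with each barrier counted from the separated molecules. The geometries of the saddle point and of the minima were optimised at B3LYP-D3(BJ)/def2-SVP. There the calculation finds a barrier of 5.5 kcal/mol in electronic energy above the separated molecules at B3LYP-D3(BJ)/def2-SVP in the gas phase. The step itself comes with a -49.1 kcal/mol reaction energy in electronic energy between the separate, relaxed molecules of the two sides at B3LYP-D3(BJ)/def2-SVP in the gas phase.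

What do other levels give as single points on those same structures? The level nearest in name comes next, and it yields a barrier of 15.1 kcal/mol in electronic energy above the separated molecules at B3LYP/6-31G(d)//B3LYP-D3(BJ)/def2-SVP in the gas phase. As for the shift, set against B3LYP-D3(BJ)/def2-SVP, B3LYP/6-31G(d)//B3LYP-D3(BJ)/def2-SVP raises the barrier, counted from the separated molecules, by 9.6 kcal/mol, both in electronic energy in the gas phase. Its value for the whole step is a -40.7 kcal/mol reaction energy in electronic energy between the separate, relaxed molecules of the two sides at B3LYP/6-31G(d)//B3LYP-D3(BJ)/def2-SVP in the gas phase.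

What follows when the same basis set is kept under another name? This level returns a barrier of 10.0 kcal/mol in electronic energy above the separated molecules at M06-2X/6-31G(d)//B3LYP-D3(BJ)/def2-SVP in the gas phase. Here set against B3LYP-D3(BJ)/def2-SVP, M06-2X/6-31G(d)//B3LYP-D3(BJ)/def2-SVP raises the barrier, counted from the separated molecules, by 4.5 kcal/mol, both in electronic energy in the gas phase. Beside it stands a -54.2 kcal/mol reaction energy in electronic energy between the separate, relaxed molecules of the two sides at M06-2X/6-31G(d)//B3LYP-D3(BJ)/def2-SVP in the gas phase.

And with the other basis set in the series? The result is a barrier of 10.8 kcal/mol in electronic energy above the separated molecules at M06-2X/6-311+G(d,p)//B3LYP-D3(BJ)/def2-SVP in the gas phase. In this case set against B3LYP-D3(BJ)/def2-SVP, M06-2X/6-311+G(d,p)//B3LYP-D3(BJ)/def2-SVP raises the barrier, counted from the separated molecules, by 5.3 kcal/mol, both in electronic energy in the gas phase. The step is given a -50.6 kcal/mol reaction energy in electronic energy between the separate, relaxed molecules of the two sides at M06-2X/6-311+G(d,p)//B3LYP-D3(BJ)/def2-SVP in the gas phase.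

One level remains, with that basis set again. It has a barrier of 12.2 kcal/mol in electronic energy above the separated molecules at ωB97X-D/6-311+G(d,p)//B3LYP-D3(BJ)/def2-SVP in the gas phase. The accompanying value is a -51.1 kcal/mol reaction energy in electronic energy between the separate, relaxed molecules of the two sides at ωB97X-D/6-311+G(d,p)//B3LYP-D3(BJ)/def2-SVP in the gas phase. For the barrier, set against B3LYP-D3(BJ)/def2-SVP, ωB97X-D/6-311+G(d,p)//B3LYP-D3(BJ)/def2-SVP raises the barrier, counted from the separated molecules, by 6.7 kcal/mol, both in electronic energy in the gas phase.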